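`O=C[c:6]1[cH:5][cH:9]o[cH:1]1.C1CC1[CH:2]=[O:7]`

Two new bonds to make: C9-C2 forms and C1-O7 forms. Nothing breaks as drawn; the remaining changes are changes of order. C2-O7 drops to a single bond, C9-C5 drops to a single bond, C6-C1 drops to a single bond, and C5-C6 rises to a double bond.

Now the molecules, so I can find these atoms again later. One partner is `O=C[c:6]1[cH:5][cH:9]o[cH:1]1`, a furan with a formyl group on the ring: a five-membered ring of four carbons and one oxygen. Going round from the ring oxygen, the atoms run C1, C6, C5, C9 and back to the oxygen. C1 and C9 are therefore the two ring carbons bonded to the oxygen, and each carries one hydrogen. The formyl group sits on C6, right next to C1. C5 carries a hydrogen and stands between C6 and C9.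

The other partner is `C1CC1[CH:2]=[O:7]`, cyclopropanecarbaldehyde. C2 is its carbonyl carbon and O7 its carbonyl oxygen. C2 carries one hydrogen and the three-membered cyclopropyl ring.

The product is `O=C[C:6]1=[CH:5][C@@H:9]2O[C@H:1]1[O:7][C@@H:2]2C1CC1`, a bicycle with seven ring atoms. C1 and C9 are the bridgeheads, and three bridges join them: the old ring oxygen alone, the pair C6 and C5, and the pair O7 and C2. C1, C6, C5, C9, C2 and O7 make up a six-membered ring, with the old ring oxygen spanning it. The formyl group stays on C6, now a carbon of the ring double bond and still next to C1. The cyclopropyl ring stays intact on C2, which now sits next to C9. C1 ends up carrying two oxygens, the old ring oxygen and O7, which makes it an acetal carbon. C1, C2 and C9 are the three stereocentres as drawn.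

As drawn, this reaction is a hetero-Diels-Alder reaction of a diene with a heterodienophile; a card of that class is counted over 33 such reactions that we have computed ourselves, each with a path that joins its two ends; all of them are computed here along the path that takes the endo approach, and pair a furan with an aliphatic aldehyde. At ωB97M-V/def2-TZVP//B3LYP-D3(BJ)/def2-SVP in the gas phase, all energies are electronic; a barrier counts from the separated molecules. Eight of ten barriers of the card lie between 14.3 kcal/mol and 28.6 kcal/mol; the median is 26.1 kcal/mol. Tried on its own members, each left out in turn, the median of the others misses the calculated barrier by 4.6 kcal/mol on the mean; 42% of these estimates lie within two kcal/mol. This reaction's own estimate, made without it, is 26.1 kcal/mol. The calculation gives a barrier of 28.9 kcal/mol. This barrier lies over the upper end of the span in which eight of ten of the card's barriers lie. The estimate is 2.8 kcal/mol too low; this miss is smaller than the card's mean error, 4.6 kcal/mol. At the saddle point, C9-C2: between 1.83 Å and 1.95 Å in eight of ten of the card's reactions, 1.87 Å by the card's estimate, 1.93 Å in the calculation; C1-O7: between 1.90 Å and 2.07 Å in eight of ten of the card's reactions, 1.98 Å by the card's estimate, 1.88 Å in the calculation. The saddle point is central, judged by how far the bond changes have come.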